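`CC(=O)[C:5]#[N+:1][O-:8].CC(C)(Br)[CH:7]=[O:6]`

Start with the ring, and count it: five atoms, C5, N1 and O8 from one molecule, C7 and O6 from the other. The step as drawn is `CC(=O)[C:5]#[N+:1][O-:8].CC(C)(Br)[CH:7]=[O:6]>>CC(=O)[C:5]1=[N:1][O:8][C@H:7](C(C)(C)Br)[O:6]1`. The step drawn here, read from left to right, is a 1,3-dipolar cycloaddition of a nitrile oxide to a carbonyl group. All five labels appear on both sides of the arrow, so no atom of the ring is lost or gained.

Take nothing in the drawing on trust; check it atom by atom. In `CC(=O)[C:5]#[N+:1][O-:8]`, C5 carries the acetyl group and is triple-bonded to N1, which holds the positive charge, while O8 on N1 holds the negative charge. In `CC(C)(Br)[CH:7]=[O:6]`, C7 is the aldehyde carbon, double-bonded to O6 and joined to a carbon that bears bromine and two methyl groups. In `CC(=O)[C:5]1=[N:1][O:8][C@H:7](C(C)(C)Br)[O:6]1` the ring is closed and the formal charges are gone. Two new bonds do the closing, C5-O6 and O8-C7. O6-C7 drops to a single bond, C5-N1 is drawn as a double bond, and C7 is drawn as a stereocentre. The acetyl group stays on C5, and the bromine stays on its carbon next to C7.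

The drawing names the atoms that end up bonded. Heights and distances along the way are for the calculation, and its terms come in here. Energies are given in electronic energy at B3LYP-D3(BJ)/def2-SVP in the gas phase, unless something else is named, and a barrier is counted from the complex of the two partners. The bond orders are of Wiberg's kind, in the IAO basis and the charges are IAO charges.

Where on the path does the transition state lie? The transition state comes at 44% of the stretch of the path in which the bonds change. Along the path the bonds change in one stage.

And how high is the barrier? The calculation gives a barrier in electronic energy above the complex of the two partners at B3LYP-D3(BJ)/def2-SVP in the gas phase that comes to 16.4 kcal/mol. Beside it stands a barrier in electronic energy above the complex of the two partners at ωB97M-V/def2-TZVP//B3LYP-D3(BJ)/def2-SVP in the gas phase that comes to 17.4 kcal/mol.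

Now the atoms that must meet: C5 with O6, and O8 with C7. What separates each pair at the transition state? 44% into the stretch of the path in which the bonds change, the electronic energy at B3LYP-D3(BJ)/def2-SVP in the gas phase stands at 16.4 kcal/mol above the complex of the two partners; C5-O6 is 1.92 Å long (bond order 0.34), O8-C7 is 2.17 Å long (0.28). How far have the bond changes come there? Judged by how far the bond changes have come at the transition state, 31% on average (under 40% early, over 60% late), the transition state is early; the per cent of the stretch says where it lies on the way, which is another measure.

Press on from the saddle point. Look again at C5-O6 and O8-C7 further along: how long are they there, and what bond orders do they carry? 96% into the stretch of the path in which the bonds change, the electronic energy at B3LYP-D3(BJ)/def2-SVP in the gas phase stands at 14.8 kcal/mol below the complex of the two partners; C5-O6 is 1.40 Å long (bond order 0.99), O8-C7 is 1.59 Å long (0.82). Still, at 96% of that stretch the path is not yet at its end: the energy there lies 7.5 kcal/mol above the minimum at the product end of the path. For the whole step the calculation finds a reaction energy of -22.3 kcal/mol in electronic energy between the minima at the two ends of the path at B3LYP-D3(BJ)/def2-SVP in the gas phase. This step's reaction energy is better taken from ωB97M-V/def2-TZVP, which on the same geometries gives -32.2 kcal/mol.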